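`C[Si](C)(C)CC[CH2:3][C:4](=O)[CH:9]=[N+:2]=[N-:5]`

Start with the groups at the reacting atoms, as drawn. C4 is a carbonyl carbon, double-bonded to its oxygen, with C3 and C9 as its two carbon neighbours. C9 bears one hydrogen and the diazo group: N2 sits on C9 and N5 is the end atom, with the formal plus charge on N2 and the formal minus charge on N5. C3 is a methylene carbon holding the rest of the chain, which runs through two further methylene carbons to a silicon atom with three methyl groups. There is no ring anywhere in the drawing. The whole step, with labels: `C[Si](C)(C)CC[CH2:3][C:4](=O)[CH:9]=[N+:2]=[N-:5]>>C[Si](C)(C)CC[CH2:3][CH:9]=[C:4]=O.[N:2]#[N:5]`. The step drawn here, read from left to right, is a Wolff rearrangement.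

One molecule goes in and two come out. Count the drawn changes: one bond forms, two break, and two others change order. C3-C4 breaks and C3-C9 forms, so the methylene carbon C3, with its chain and its two hydrogens, ends up on C9. C9-N2 breaks too, and N2 and N5 leave as a neutral nitrogen molecule, where N2-N5 rises to a triple bond. C4-C9 rises to a double bond, which makes the organic product a ketene: C4 now has double bonds to C9 and to its oxygen, and C9 bears its hydrogen and C3. Neither product carries a formal charge. Silicon and its methyl groups are drawn identically on both sides, and the bonds along the chain beyond C3 appear on no list of changes.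

Electronic energies in the gas phase, barriers from the reactant at its lowest located minimum; both levels on geometries from B3LYP-D3(BJ)/def2-SVP. This step's barrier reads 43.6 kcal/mol at B3LYP-D3(BJ)/def2-SVP and 37.7 kcal/mol at B3LYP-D3(BJ)/def2-TZVP, a move by -5.9 kcal/mol. Over 97 steps of the class, computed alike, that change has a median of -5.7 kcal/mol; its middle eight tenths run from -6.3 kcal/mol to -4.9 kcal/mol: this step lies inside that span. The barrier at B3LYP-D3(BJ)/def2-SVP with the class's median added came within 0.8 kcal/mol of the barrier at B3LYP-D3(BJ)/def2-TZVP in eight of ten or more of these steps: allow for as much on a next step of the class. This step's own sum, 37.9 kcal/mol, misses its barrier at B3LYP-D3(BJ)/def2-TZVP by 0.2 kcal/mol: within the allowance.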